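`C[C:2]1([CH:4]=[CH2:9])N[C:1]1(N)[CH2:7]N`

A ring of six reacting atoms, H7, C7, C1, C2, C4 and C9, stands at the saddle point of the step `C[C:2]1([CH:4]=[CH2:9])N[C:1]1(N)[CH2:7]N>>C/[C:2](N/[C:1](N)=[CH:7]\N)=[CH:4]/[CH3:9]`.

What do the drawn structures hold? The reactant has a three-membered ring of C1, C2 and a nitrogen atom. C2 carries a methyl group and a vinyl group, whose inner carbon is C4 and whose methylene end is C9. C1 carries an amino group and C7, and C7 carries a second amino group and the hydrogen H7.

Which bonds change on the way to the product? C1-C2 breaks, so the three-membered ring opens and the nitrogen atom remains as the link between C1 and C2. C7-H7 breaks and C9-H7 forms, and H7 thereby passes from C7 to C9. C1-C7 rises to a double bond, C2-C4 rises to a double bond, and C9-C4 drops to a single bond. So one bond forms, two break and three change their order.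

Where was this path located? The saddle point and the minima on both sides were optimised at B3LYP-D3(BJ)/def2-SVP, and every other level here is a single point on those geometries. Three questions stay open. How high is the barrier at the geometry's own level? What part does the dispersion term play in it? What do the other levels give for this same saddle point?

The geometry's own level comes to the answer of the first question. Unless something else is named, an energy here is an electronic energy at B3LYP-D3(BJ)/def2-SVP in the gas phase, and a barrier is counted from the minimum at the reactant end of the path. For this ring opening with its hydrogen shift, the calculation finds a barrier in electronic energy above the minimum at the reactant end of the path at B3LYP-D3(BJ)/def2-SVP in the gas phase that comes to 27.8 kcal/mol. The step as a whole comes with a -20.7 kcal/mol reaction energy in electronic energy between the minima at the two ends of the path at B3LYP-D3(BJ)/def2-SVP in the gas phase.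

What remains at B3LYP/def2-SVP, where the dispersion term is left out? This saddle point then has a barrier in electronic energy above the minimum at the reactant end of the path at B3LYP/def2-SVP//B3LYP-D3(BJ)/def2-SVP in the gas phase that comes to 29.2 kcal/mol. The step as a whole carries a -22.1 kcal/mol reaction energy in electronic energy between the minima at the two ends of the path at B3LYP/def2-SVP//B3LYP-D3(BJ)/def2-SVP in the gas phase. At B3LYP-D3(BJ)/def2-SVP, in electronic energy, the D3(BJ) dispersion term lowers the barrier, counted from the minimum at the reactant end of the path, by 1.5 kcal/mol.

What does M06-2X/def2-TZVP give for this saddle point? Here the step has a barrier in electronic energy above the minimum at the reactant end of the path at M06-2X/def2-TZVP//B3LYP-D3(BJ)/def2-SVP in the gas phase that comes to 38.9 kcal/mol. Its two ends are separated by a -13.6 kcal/mol reaction energy in electronic energy between the minima at the two ends of the path at M06-2X/def2-TZVP//B3LYP-D3(BJ)/def2-SVP in the gas phase. Set against B3LYP-D3(BJ)/def2-SVP, M06-2X/def2-TZVP//B3LYP-D3(BJ)/def2-SVP raises the barrier, counted from the minimum at the reactant end of the path, by 11.1 kcal/mol, both in electronic energy in the gas phase.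

And ωB97M-V/def2-TZVP, the remaining single point on these geometries? The step now shows a barrier in electronic energy above the minimum at the reactant end of the path at ωB97M-V/def2-TZVP//B3LYP-D3(BJ)/def2-SVP in the gas phase that comes to 39.1 kcal/mol. Its two ends are separated by a -13.5 kcal/mol reaction energy in electronic energy between the minima at the two ends of the path at ωB97M-V/def2-TZVP//B3LYP-D3(BJ)/def2-SVP in the gas phase. Set against B3LYP-D3(BJ)/def2-SVP, ωB97M-V/def2-TZVP//B3LYP-D3(BJ)/def2-SVP raises the barrier, counted from the minimum at the reactant end of the path, by 11.3 kcal/mol, both in electronic energy in the gas phase.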